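Start at the reactant end of the path, where every bond still stands as drawn and the two partners are separate molecules: `CC(C)(C)[C:4]#[N+:5][N-:9]C.Cl[C:6]#[CH:3]>>CC(C)(C)[c:4]1[n:5][n:9](C)[c:6](Cl)[cH:3]1`. The step drawn here, read from left to right, is a 1,3-dipolar cycloaddition of a nitrile imine to an alkyne.

The nitrile imine is `CC(C)(C)[C:4]#[N+:5][N-:9]C`. I read it as a chain of three atoms: C4, N5 and N9. C4 is triply bonded to N5, and N9 is singly bonded to N5. N5 carries the formal plus charge and N9 the formal minus charge, and the molecule as a whole is neutral. C4 carries a tert-butyl group, so the carbon end of the chain has a quaternary carbon right beside it. N9 carries a methyl group. N5 has no substituent, only its two neighbours in the chain.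

The alkyne is `Cl[C:6]#[CH:3]`, a two-carbon molecule built on the triple bond C3-C6. C6 carries the chlorine and C3 carries a hydrogen, and that is all the alkyne brings.

The product is `CC(C)(C)[c:4]1[n:5][n:9](C)[c:6](Cl)[cH:3]1`, a pyrazole whose five-membered ring is made of C4, N5, N9, C6 and C3. The formal charges of the nitrile imine are gone from this drawing.

Two bonds form. C4-C3 is the new bond between the carbon end of the nitrile imine and the alkyne carbon that holds the hydrogen. N9-C6 is the new bond between the methylated nitrogen and the alkyne carbon that holds the chlorine. Nothing leaves: every atom of both molecules ends up in the product. C4-N5 and C3-C6, each drawn triple at the start, end as bonds of the ring, and N5-N9 is a ring bond as well.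

As someone who has to make this compound, I check the substituents around the new ring. The tert-butyl group stands on C4, the hydrogen on C3, the chlorine on C6 and the methyl group on N9, while N5 stays bare. The chlorine and the methyl group end on neighbouring ring atoms, joined by the new bond N9-C6. The tert-butyl group and the hydrogen end on neighbouring ring atoms, joined by the new bond C4-C3.

At the saddle point the reacting atoms form a ring of five atoms. How far have C4-C3 and N9-C6 come by then?

Energies are electronic, at B3LYP-D3(BJ)/def2-SVP in the gas phase, counted from the complex of the two partners; how far a bond has come means the share made of its change in Wiberg bond order between the path's two ends. 7.0 kcal/mol up to the saddle point, -113.3 kcal/mol from end to end of the path. At the saddle point C4-C3 measures 2.44 Å (bond order 0.19) and N9-C6 measures 2.42 Å (bond order 0.17). On the mean the two forming bonds have come 14% of their way at the saddle point; the 149 steps of its class computed alike show a median of 15%, eight of ten between 13% and 17%: this step lies at the lower edge of that span, within a point of its end. These steps split at their median reaction energy, -107.9 kcal/mol: the more downhill half has its saddle points at a median of 14%, the other half at 16%: 2 points apart, the more downhill half the less far along, but step by step the tie is weak (a correlation of +0.44 between reaction energy and progress; under +0.50): in this class the two halves do not part clearly; this step is of the more downhill half. Its class beside two others computed alike, in the order of their median reaction energies; each gives that median and the median of how far the bonds have come at the saddle points: this step's own class, 149 steps: -107.9 kcal/mol, 15%; 90 steps of the kind a [3,3]-sigmatropic rearrangement of an allylic imidate to an amide (the Overman type): -19.1 kcal/mol, 45%; 34 steps of the kind a Nazarov cyclisation: -2.8 kcal/mol, 45%. In this step's class the bonds have come within 2 points of the class's median in eight of ten or more of the steps: so much to allow for on a next step of the class.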